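`[H]/N=[C:5](/[N:9](C)[C:1](=C)N)[N:4](C)N`

A methyl group sits on N4 and another on N9 in the step `[H]/N=[C:5](/[N:9](C)[C:1](=C)N)[N:4](C)N>>C[N:9]=[C:5]=N.C=[C:1](N)[N:4](C)N`. The steps classed with this one are steps that start from one molecule, taken from a public data set and computed anew; they share one pattern of bonds with it: a carbon-nitrogen bond forms, two carbon-nitrogen bonds break and a carbon-nitrogen single bond becomes a double bond. Membership goes by the changing bonds and by which of them share an atom, not by what else the molecule bears; the largest member has 10 non-hydrogen atoms.

What is the reactant? It is a single open-chain molecule built round C5, a carbon that bears three nitrogens. One of them is an imine nitrogen, doubly bonded to C5 and carrying one hydrogen. The other two are N4 and N9, each singly bonded to C5.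

What else stands on N4 and N9? N4 carries an amino group through a nitrogen-nitrogen bond. N9 carries C1, and C1 bears an amino group and a methylene end joined to it by a double bond.

Which bonds change? The N9-C1 bond breaks, and the N4-C5 bond breaks. The new bond N4-C1 forms in the same step, and N9-C5 rises to a double bond. At the saddle point the reacting atoms C1, N4, C5 and N9 form a ring of four atoms.

What comes out? The one molecule gives two. The first, `C[N:9]=[C:5]=N`, is a carbodiimide: C5 now has a double bond to N9 as well as the one to the imine nitrogen. The second, `C=[C:1](N)[N:4](C)N`, holds the new N4-C1 bond: C1 now bears N4 in the place of N9.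

Counted from the minimum at the reactant end of the path: electronic energies, gas phase, geometries from B3LYP-D3(BJ)/def2-SVP throughout.

This step's barrier is 64.8 kcal/mol at B3LYP-D3(BJ)/def2-SVP and 64.3 kcal/mol at ωB97M-V/def2-TZVP: it moves by -0.5 kcal/mol. Over 162 steps of the class, computed alike, that change has a median of +0.1 kcal/mol; its middle eight tenths run from -2.4 kcal/mol to +4.5 kcal/mol: this step lies inside that span. In the median the class hardly moves, by +0.1 kcal/mol: what matters is the allowance; for a next step of this class computed alike, add the class's median to its barrier at B3LYP-D3(BJ)/def2-SVP and allow 4.4 kcal/mol either way for the barrier at ωB97M-V/def2-TZVP: of the steps counted, eight of ten or more bear that out. If nothing is added, this step's barrier at B3LYP-D3(BJ)/def2-SVP is 0.5 kcal/mol off the one at ωB97M-V/def2-TZVP; adding the median gives 64.9 kcal/mol and leaves 0.6 kcal/mol: within the allowance; for this one step adding the median widens the miss. This step is itself among the 162 steps counted.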